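Start with the drawing: `O=[N+]([O-])c1cccc([N:7]=[N+:4]=[N-:3])c1.C/[CH:8]=[CH:1]\C=O>>C[C@@H:8]1[N:7](c2cccc([N+](=O)[O-])c2)[N:4]=[N:3][C@@H:1]1C=O`. On the azide, N7 carries the aryl ring, and that ring has a nitro group at the meta position. N3 is the bare end of the chain, with N4 in the middle. On the alkene, C1 carries the aldehyde group and C8 carries the methyl group, and the two groups are cis across C8-C1. So the bare end of the azide meets the carbon bearing the aldehyde, and the nitrogen bearing the aryl ring meets the carbon bearing the methyl group. Two bonds form here: N3-C1 and N7-C8. C8-C1 drops to a single bond, as does N7-N4. The product is a ring of five atoms holding three nitrogens and two carbons. The step drawn here, read from left to right, is a 1,3-dipolar cycloaddition of an azide to an alkene.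

How hard should that be? From the structures alone, one would expect a sluggish addition. The forecaster reasoned that the azide must bend considerably and that the alkene carbons must pyramidalize. It judged that the s-cis aldehyde would give no special help. It thought that the methyl group on C8 would add a little cost.

And how much energy should come back? The forecaster argued that gaining a ring at the cost of two pi bonds should release energy. It expected a smaller release than an alkyne would give, since the aldehyde would lose its conjugation with the former alkene.

Now to the calculation. The setting, unless another is named: electronic energy, ωB97M-V/def2-TZVP//B3LYP-D3(BJ)/def2-SVP, the gas phase, with a barrier measured from the separated molecules. The calculation finds a barrier that comes to 16.3 kcal/mol above the separated molecules, in electronic energy at ωB97M-V/def2-TZVP//B3LYP-D3(BJ)/def2-SVP in the gas phase. The blind forecast of 22.5 kcal/mol for the barrier in electronic energy above the separated molecules at ωB97M-V/def2-TZVP//B3LYP-D3(BJ)/def2-SVP in the gas phase was 6.2 kcal/mol too high.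

The geometries can stay fixed while the energy method changes. The barrier in electronic energy above the separated molecules in the gas phase, always with the saddle point and the minima on both sides as optimised at B3LYP-D3(BJ)/def2-SVP, comes to 10.8 kcal/mol at B3LYP-D3(BJ)/def2-SVP, 17.6 kcal/mol at B3LYP/6-31G(d), 15.3 kcal/mol at ωB97X-D/6-311+G(d,p), 14.7 kcal/mol at ωB97X-D/def2-SVP and 16.3 kcal/mol at ωB97M-V/def2-TZVP. Each of those can be set against the level that produced the geometries. From B3LYP-D3(BJ)/def2-SVP to B3LYP/6-31G(d)//B3LYP-D3(BJ)/def2-SVP the barrier, counted from the separated molecules, rises by 6.8 kcal/mol; both barriers are in electronic energy in the gas phase. Next, from B3LYP-D3(BJ)/def2-SVP to ωB97X-D/6-311+G(d,p)//B3LYP-D3(BJ)/def2-SVP the barrier, counted from the separated molecules, rises by 4.5 kcal/mol; both barriers are in electronic energy in the gas phase. Then, from B3LYP-D3(BJ)/def2-SVP to ωB97X-D/def2-SVP//B3LYP-D3(BJ)/def2-SVP the barrier, counted from the separated molecules, rises by 3.9 kcal/mol; both barriers are in electronic energy in the gas phase.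

Solvent models come last. The barrier, counted from the separated molecules, moves by 0.9 kcal/mol on the way from the gas phase into a conductor-like polarizable continuum model of acetonitrile, at B3LYP-D3(BJ)/def2-SVP, in electronic energy: the two values count as about the same. With the other acetonitrile model, the barrier, counted from the separated molecules, moves by 0.3 kcal/mol on the way from the gas phase into the SMD (solvation model based on density) continuum model of acetonitrile, at B3LYP-D3(BJ)/def2-SVP, in electronic energy: the two values count as about the same. For toluene, the barrier, counted from the separated molecules, moves by 0.5 kcal/mol on the way from the gas phase into a conductor-like polarizable continuum model of toluene, at B3LYP-D3(BJ)/def2-SVP, in electronic energy: the two values count as about the same. With the other toluene model, the barrier, counted from the separated molecules, moves by 0.4 kcal/mol on the way from the gas phase into the SMD (solvation model based on density) continuum model of toluene, at B3LYP-D3(BJ)/def2-SVP, in electronic energy: the two values count as about the same.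

Now to where the step leads. The step delivers a reaction energy of -22.3 kcal/mol between the minima at the two ends of the path, in electronic energy at ωB97M-V/def2-TZVP//B3LYP-D3(BJ)/def2-SVP in the gas phase. The geometry's own level gives a reaction energy of -16.1 kcal/mol between the minima at the two ends of the path, in electronic energy at B3LYP-D3(BJ)/def2-SVP in the gas phase. The separated molecules show a reaction energy of -28.7 kcal/mol between the separate, relaxed molecules of the two sides, in electronic energy at ωB97M-V/def2-TZVP//B3LYP-D3(BJ)/def2-SVP in the gas phase. The blind forecast of -20.0 kcal/mol for the reaction energy in electronic energy between the separate, relaxed molecules of the two sides at ωB97M-V/def2-TZVP//B3LYP-D3(BJ)/def2-SVP in the gas phase was 8.7 kcal/mol too high.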